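Here is the problem as it is set. We are given the step `[H]/N=[CH:3]\[O:5]/[CH:6]=N/[H]>>N=[CH2:3].N=[C:6]=[O:5]`, in which one molecule falls into two. We are asked how high the barrier stands, and what the C3-H6, C6-H6 and C3-O5 distances are at the transition state. The convention for the answer is this: what follows is electronic energy at B3LYP-D3/TZVP in the gas phase wherever nothing else is named, with each barrier counted from the reactant as the data set optimised it on its own. The saddle point and the energies, at B3LYP-D3/TZVP, come from the RGD1 data set, which assigned the saddle point to this reaction with a trained classifier and reports no path followed from it at a DFT level; ours, on the data set's geometries, are the bond orders and charges, at B3LYP-D3(BJ)/def2-SVP.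

Let us read the structures. In the reactant `[H]/N=[CH:3]\[O:5]/[CH:6]=N/[H]` the oxygen O5 bridges two imine carbons, C3 and C6, and each of these carbons bears a hydrogen. The products are `[CH2:3]=N` and `N=[C:6]=[O:5]`. Setting the two sides next to each other, C3-H6 forms, C6-H6 breaks and C3-O5 breaks. The atoms involved are H6, C6, O5 and C3, so the reacting atoms close a ring of four at the saddle point. There is no other partner in the drawing; whatever happens, happens inside this one small ring.

What would one say about the height of the barrier from the structures alone? The forecaster reasoned that a hydrogen shift in a four-membered ring should be costly, because the hydrogen would have to bridge two distant carbons with poor overlap. It thought that several features would soften this cost: the imine nitrogen on C6 could push electron density toward that carbon, and the cumulated product at that end should be strongly stabilised. The forecaster argued that C3 should be a good acceptor for a hydride-like hydrogen, and, mistakenly, that the oxygen lone pair would weaken the carbon-oxygen bond to C3; in the reactant that lone pair conjugates with the imine at C3 and so strengthens the bond. For the geometry, the forecaster pictured a hydrogen roughly between the two carbons, with the breaking bond expected to be moderately stretched and the forming one expected to be somewhat longer.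

Now the energy. For this fragmentation the calculation gives a barrier of 65.9 kcal/mol in electronic energy at B3LYP-D3/TZVP in the gas phase (above the reactant as the data set optimised it on its own). On the barrier: the blind forecast of 52.0 kcal/mol for the barrier in electronic energy at B3LYP-D3/TZVP in the gas phase (above the reactant as the data set optimised it on its own) lies 13.9 kcal/mol under the calculated value. For the balance of the two sides the calculation gives a -3.2 kcal/mol reaction energy in electronic energy at B3LYP-D3/TZVP in the gas phase (between the molecules of the two sides, each as the data set optimised it on its own). For the way back it gives a reverse barrier in electronic energy at B3LYP-D3/TZVP in the gas phase (above the separate products, each as the data set optimised it on its own) that comes to 69.1 kcal/mol.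

Next, where does the hydrogen sit in the ring? The calculation places a C3-H6 distance of 1.55 Å at the transition state and a C6-H6 distance of 1.27 Å. On the forming bond: the forecast of 1.50 Å for C3-H6 is 0.05 Å shorter than the calculated value and counts as a hit. On the breaking bond to hydrogen: the forecast of 1.32 Å for C6-H6 is 0.05 Å longer than the calculated value and counts as a hit. The third side of the ring that changes is the carbon-oxygen bond, and here the calculation gives a C3-O5 distance of 2.01 Å.

How far has each bond changed at this one picture? We need a definition before we speak of that: charges are IAO charges and bond orders are Wiberg bond orders in the IAO basis, at B3LYP-D3(BJ)/def2-SVP on the data set's geometries. On the carbon-oxygen bond and the forming bond to hydrogen: C3-O5 has made 72% of its change in bond order at the transition state, and C3-H6 has made 30% of its change in bond order. On the breaking bond to hydrogen: C6-H6 has made 39% of its change in bond order. The calculation states the comparison with the carbon-oxygen bond for both: at the transition state, C3-H6 is less advanced than C3-O5, and at the transition state, C6-H6 is less advanced than C3-O5. The fourth side of the ring, C6-O5, is drawn single in the reactant and double in the product, and the calculation gives a bond order of 1.40 for C6-O5 at the transition state. Over the whole ring: the three forming and breaking bonds have made 47% of their change in bond order on average, and the saddle point is central.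

Answer: a barrier of 65.9 kcal/mol in electronic energy at B3LYP-D3/TZVP in the gas phase (above the reactant as the data set optimised it on its own); C3-H6 at 1.55 Å and C6-H6 at 1.27 Å and C3-O5 at 2.01 Å at the transition state.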